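We want the bonds that have to be made and broken in `C[CH:9]=[O:5].C/[N:4]=[CH:1]/C>>C[N:4]1[CH:9](C)[O:5][CH:1]1C`. N4-C9 forms and C1-O5 forms. C9-O5 drops to a single bond, and C1-N4 drops to a single bond. Let us read the drawing again: C9 carries a methyl group and a hydrogen, C1 does too, and N4 keeps its own methyl group. The new bonds join the two molecules at both ends, so a ring closes in the product, running N4, C9, O5, C1 and back to N4. That drawn ring has four atoms. At the saddle point, the reacting atoms form a ring of four atoms as well.

We have that saddle point and the minima on both sides optimised at B3LYP-D3(BJ)/def2-SVP in the gas phase. Three further levels go on the board, B3LYP/def2-SVP, M06-2X/def2-TZVP and ωB97M-V/def2-TZVP, each a single point on those geometries. How high is the barrier to this step? And how far does the number differ from level to level?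

For what follows, the level is B3LYP-D3(BJ)/def2-SVP in the gas phase and the energies are given in electronic energy, unless something else is named; a barrier is counted from the separated molecules.

We take the shifts one at a time, ahead of the barriers themselves. We start with the name that differs from the geometry's own by its suffix alone: in electronic energy in the gas phase, the change from B3LYP-D3(BJ)/def2-SVP to B3LYP/def2-SVP//B3LYP-D3(BJ)/def2-SVP raises the barrier, counted from the separated molecules, by 5.4 kcal/mol. The next two names carry another functional and another basis set. For the first of them, in electronic energy in the gas phase, the change from B3LYP-D3(BJ)/def2-SVP to M06-2X/def2-TZVP//B3LYP-D3(BJ)/def2-SVP raises the barrier, counted from the separated molecules, by 3.9 kcal/mol. For the second, in electronic energy in the gas phase, the change from B3LYP-D3(BJ)/def2-SVP to ωB97M-V/def2-TZVP//B3LYP-D3(BJ)/def2-SVP raises the barrier, counted from the separated molecules, by 2.3 kcal/mol.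

Now the barriers, in the same order. The calculation puts this step at a barrier of 40.7 kcal/mol in electronic energy above the separated molecules at B3LYP-D3(BJ)/def2-SVP in the gas phase. Next on the board comes a barrier of 46.1 kcal/mol in electronic energy above the separated molecules at B3LYP/def2-SVP//B3LYP-D3(BJ)/def2-SVP in the gas phase. Then we write down a barrier of 44.6 kcal/mol in electronic energy above the separated molecules at M06-2X/def2-TZVP//B3LYP-D3(BJ)/def2-SVP in the gas phase. The closing line on the board is a barrier of 43.0 kcal/mol in electronic energy above the separated molecules at ωB97M-V/def2-TZVP//B3LYP-D3(BJ)/def2-SVP in the gas phase.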